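`COC(=O)[N:3]=[N+:1]=[N-:2].CC(C)C[CH:9]=[CH2:8]`

Look at what the two reactions share. Both start from the azide `COC(=O)N=[N+]=[N-]`, and in both the partner brings a terminal carbon-carbon double bond, with a methylene end at C8 and one group on C9. Here is the isobutyl reaction: `COC(=O)[N:3]=[N+:1]=[N-:2].CC(C)C[CH:9]=[CH2:8]>>COC(=O)[N:3]1[N:1]=[N:2][CH2:8][C@H:9]1CC(C)C`. And here is the trimethylsiloxy reaction: `COC(=O)[N:3]=[N+:1]=[N-:2].C[Si](C)(C)O[CH:9]=[CH2:8]>>COC(=O)[N:3]1[N:1]=[N:2][CH2:8][C@@H:9]1O[Si](C)(C)C`. Read the labels and you see the same bond changes in each: N3-C9 forms, N2-C8 forms, and C9-C8 and N1-N3 each drop to a single bond. The product is a ring of five atoms.

So what has been changed? Only the group on C9: an isobutyl group in one reaction, a trimethylsiloxy group, joined through its oxygen, in the other. Where does it sit? Directly on an atom that gains a bond, with C8 next door. That leaves you with open questions. How high is each barrier? What happens at C9 and at N3, the two atoms of the bond that touches the changed group? Does the other new bond respond too?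

Take the energies now: energies are given in electronic energy at ωB97M-V/def2-TZVP//B3LYP-D3(BJ)/def2-SVP in the gas phase and a barrier is counted from the separated molecules, unless something else is named. In the calculation, from the trimethylsiloxy member to the isobutyl member the barrier in electronic energy above the separated molecules at ωB97M-V/def2-TZVP//B3LYP-D3(BJ)/def2-SVP in the gas phase goes up by 4.3 kcal/mol, from 15.2 kcal/mol to 19.5 kcal/mol.

Now step inside each transition state, and judge for yourself what you are looking at. By bond order is meant the Wiberg bond order in the IAO basis, by charge the IAO charge, at B3LYP-D3(BJ)/def2-SVP. Which bond do you ask about first? The one at the changed atom, N3-C9. You begin with its carbon end, C9. What charge does it carry? The charge on C9 at the transition state of the isobutyl member, -0.05 e, is more negative than that at the transition state of the trimethylsiloxy member, 0.16 e. And how do the two new bonds stand against each other in the trimethylsiloxy member? At the transition state of the trimethylsiloxy member, N3-C9 is less advanced than N2-C8. How evenly do the bonds change? The synchronicity at the transition state of the isobutyl member, 0.88, is larger than that at the transition state of the trimethylsiloxy member, 0.63. What about N2, the terminal nitrogen of the azide? The two members are about the same in the mean share of their change in bond order that the two forming bonds have made and the charge on N2, all at the transition state. Where on the path do these saddle points stand? The transition state is early in both members. And where does the step end? The calculation has it that the reaction energy in electronic energy between the separate, relaxed molecules of the two sides at ωB97M-V/def2-TZVP//B3LYP-D3(BJ)/def2-SVP in the gas phase for the trimethylsiloxy member, -35.1 kcal/mol, is lower than that for the isobutyl member, -32.4 kcal/mol.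

One atom remains, the nitrogen end of N3-C9. Here the computed structures show that the charge on N3 at the transition state of the isobutyl member, -0.24 e, is more positive than that at the transition state of the trimethylsiloxy member, -0.30 e. Does the charge on N3 go along with the barrier here?

In this pair the lower barrier in electronic energy above the separated molecules at ωB97M-V/def2-TZVP//B3LYP-D3(BJ)/def2-SVP in the gas phase goes with the more negative charge on N3 at the transition state.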